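`C[c:4]1[n:8][n:3][n:1](-c2ccc(F)cc2)[n:5]1`

A methyl group sits on C4, and a fluorophenyl group sits on N1, joined through its ring carbon opposite the fluorine. The reactant is a five-membered ring of one carbon and four nitrogens. C4 is bonded to N8 and N5, and N1 is bonded to N3 and N5. N5 stands between the two substituted ring atoms, while N3 and N8 carry no group at all and lie next to each other.

As drawn, the step runs `C[c:4]1[n:8][n:3][n:1](-c2ccc(F)cc2)[n:5]1>>C[C:4]#[N+:5][N-:1]c1ccc(F)cc1.[N:8]#[N:3]`.

As drawn, from left to right, this step is a loss of dinitrogen from a 2,5-disubstituted tetrazole to a nitrile imine.

Which bonds must go? Two ring bonds break, C4-N8 and N1-N3. C4 keeps its methyl group and stays bonded to N5, and N5 stays bonded to N1, which keeps the fluorophenyl group. N8 and N3 leave as one molecule. In the drawn products N3-N8 and C4-N5 are triple bonds, N5 carries a formal positive charge and N1 a formal negative one.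

What would one expect from these structures alone? The forecaster expected no intermediate and a single passage through one transition state. The forecaster reasoned that the two breaking bonds would not be equivalent. It thought that N1-N3 should be the weaker of the two because of its link between two nitrogens. It reasoned that the aryl group on N1 could delocalize the lone pair that would develop there. It argued that cationic character at N5 should develop later, with the cleavage of C4-N8. The forecaster concluded that N1-N3 would stretch first and that C4-N8 would lag behind.

The forecaster reasoned that the stabilisation of the ring would be lost and only partly repaid by the very strong bond in dinitrogen and by conjugation of the nitrile imine with the fluorophenyl ring; it inferred the height of the barrier from that balance. The forecaster expected a central transition state because both bonds should be partly broken at the saddle.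

Now to the path itself, as the calculation has it. Energies are given in electronic energy at B3LYP-D3(BJ)/def2-SVP in the gas phase, unless something else is named, and a barrier is counted from the minimum at the reactant end of the path. Throughout, the bond orders are of Wiberg's kind, in the IAO basis.

Does the ring come apart in a single passage, or is there a resting place on the way? The blind forecast that the path would run in one stage holds: the path has a single stage.

Take C4-N8 and N1-N3, the two ring bonds that break. Their lengths and bond orders stand beside the energy at each point. 2% into the stretch of the path in which the bonds change, the electronic energy at B3LYP-D3(BJ)/def2-SVP in the gas phase stands at 11.2 kcal/mol above the minimum at the reactant end of the path; C4-N8 is 1.37 Å long (bond order 1.28), N1-N3 is 1.44 Å long (1.15).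

How do the two bonds share the work: in step, or one at a time? Each bond can be given one mark on the stretch in which the bonds change. N1-N3 reaches half of its change at 32% of the stretch of the path in which the bonds change, and C4-N8 reaches half of its change at 56% of that stretch. The blind forecast that N1-N3 would change before C4-N8 along the path holds: along the path C4-N8 lags behind N1-N3.

Where on the path does the saddle point stand, and what kind of transition state is it? The transition state lies at 62% of the stretch of the path in which the bonds change. The blind forecast that the transition state would be central does not hold: judged by how far the bond changes have come, the transition state is late.

How high is that saddle point? The calculation finds a barrier of 39.1 kcal/mol in electronic energy above the minimum at the reactant end of the path at B3LYP-D3(BJ)/def2-SVP in the gas phase. Next to it stands a barrier of 46.8 kcal/mol in electronic energy above the minimum at the reactant end of the path at ωB97M-V/def2-TZVP//B3LYP-D3(BJ)/def2-SVP in the gas phase. For the height, the blind forecast of 39.0 kcal/mol for the barrier in electronic energy above the minimum at the reactant end of the path at B3LYP-D3(BJ)/def2-SVP in the gas phase lies 0.1 kcal/mol under the calculated value and counts as a hit.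

What remains of C4-N8 and N1-N3 past the saddle point? 77% into the stretch of the path in which the bonds change, the electronic energy at B3LYP-D3(BJ)/def2-SVP in the gas phase stands at 35.4 kcal/mol above the minimum at the reactant end of the path; C4-N8 is 2.04 Å long (bond order 0.26), N1-N3 is 2.30 Å long (0.18). At 77% of that stretch the path is not yet at its end: the energy there lies 16.3 kcal/mol above the minimum at the product end of the path. The step has a reaction energy in electronic energy between the minima at the two ends of the path at B3LYP-D3(BJ)/def2-SVP in the gas phase that comes to 19.1 kcal/mol.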